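The bonds to be made and broken are those between the labelled atoms of `[H]/N=[C:9](/C)[CH2:5][CH2:6][N:7](C)N>>[CH2:5]=[CH2:6].[H]/N=[C:9](/C)[N:7](C)N`. In this step a carbon-nitrogen bond forms, a carbon-carbon bond breaks, a carbon-nitrogen bond breaks and a carbon-carbon single bond becomes a double bond; the steps of its class, steps that start from one molecule, taken from two public data sets and computed anew, all share this pattern of bonds between the same elements. The class takes in which changing bonds share an atom and leaves out all else in a structure; in size the members go up to 10 non-hydrogen atoms. The reactant is an open chain in which the atoms C9, C5, C6 and N7 are linked in that sequence. C9 is the carbon of an imine: it carries a double bond to a nitrogen that bears one hydrogen, and it also carries a methyl group and C5. C5 and C6 are both methylene carbons, joined by a single bond. N7 carries C6, a methyl group and an amino group, and that gives the chain a nitrogen-nitrogen single bond at its N7 end. No formal charge stands on any atom of the reactant, and the drawing holds no ring. The one bond to form, N7-C9, joins the two ends of the chain. C5-C9 and C6-N7 break, and these two bonds are the ones that tie the methylene pair to those ends. C6-C5 rises to a double bond in the same step. At the saddle point C5, C6, N7 and C9 form a ring of four atoms. The products are ethene, which holds C5 and C6, each now bearing two hydrogens and the double bond, and a second molecule in which C9 bears the imine nitrogen, its methyl group and N7. The geometries come from B3LYP-D3(BJ)/def2-SVP; the barriers, electronic energies in the gas phase, count from the minimum at the reactant end of the path. Between B3LYP-D3(BJ)/def2-SVP and ωB97M-V/def2-TZVP this step's barrier moves by +2.0 kcal/mol: from 74.2 kcal/mol to 76.2 kcal/mol. Over 419 steps of the class, computed alike, that change has a median of +3.8 kcal/mol; its middle eight tenths run from +0.7 kcal/mol to +7.7 kcal/mol: this step lies inside that span. Here the allowance outweighs the class's median move, +3.8 kcal/mol; what carries over to a next step computed alike is the barrier at B3LYP-D3(BJ)/def2-SVP plus the class's median, with an allowance of 3.9 kcal/mol, as an estimate of the barrier at ωB97M-V/def2-TZVP: of the steps counted, eight of ten or more bear that out. Left as it stands, this step's 74.2 kcal/mol at B3LYP-D3(BJ)/def2-SVP lies 2.0 kcal/mol from its barrier at ωB97M-V/def2-TZVP; adding the median gives 78.0 kcal/mol and leaves 1.8 kcal/mol: within the allowance. This step belongs to the 419 steps counted.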